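Start with the bonds that have to be made and broken, and name them by their atom labels as you read this reaction: `CC(C)[C:4]([C:3](C)=[O:6])=[C:2]=[O:5].C[CH:7]=[O:10]>>CC(C)[C:4]1=[C:3](C)[O:6][C@H:7](C)[O:10][C:2]1=[O:5]`. The step drawn here, read from left to right, is a [4+2] cycloaddition of an alpha-oxoketene with a carbonyl compound to a 1,3-dioxin-4-one. Which bonds have to be made? Two of them: O6-C7 and C2-O10. Which have to be broken? None, as drawn: every pair of atoms bonded on the left stays bonded on the right, and what you track there is the bond order.

Now take the partners in turn. On the left you have the alpha-oxoketene. C2 is the ketene carbon, with a double bond to O5 and a double bond to C4. C4 bears an isopropyl group and is joined by a single bond to C3. C3 is the ketone carbon, with a methyl group and a double bond to O6. Read along O6, C3, C4 and C2, and you meet a double bond, a single bond and a double bond. The other partner is acetaldehyde: C7 bears a hydrogen and a methyl group and has a double bond to O10.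

What happens along that run of atoms? O6 gains C7 through the new O6-C7 bond, and C2 gains O10 through the new C2-O10 bond. O6-C3 drops to a single bond, C3-C4 rises to a double bond, C4-C2 drops to a single bond, and C7-O10 drops to a single bond.

What is new in the product? A six-membered ring closes through C2, C4, C3, O6, C7 and O10. C7 now bears two ring oxygens along with its hydrogen and its methyl group, and it is a stereocentre, drawn as one configuration.

Barriers from the separated molecules, in electronic energy, in the gas phase, on geometries optimised at B3LYP-D3(BJ)/def2-SVP. The barrier of this step: 9.3 kcal/mol at M06-2X/def2-TZVP; 7.4 kcal/mol at ωB97M-V/def2-TZVP; the move, -1.9 kcal/mol. Over 56 steps of the class, computed alike, that change has a median of -1.6 kcal/mol; its middle eight tenths run from -2.1 kcal/mol to -1.0 kcal/mol: this step lies inside that span. Add the class's median to a barrier at M06-2X/def2-TZVP: in eight of ten or more of these steps the sum lay within 0.6 kcal/mol of the barrier at ωB97M-V/def2-TZVP; on a next step of the class allow for as much. On this step itself 9.3 kcal/mol with the median added gives 7.7 kcal/mol, 0.3 kcal/mol from the 7.4 kcal/mol at ωB97M-V/def2-TZVP: within that allowance; with nothing added the two barriers lie 1.9 kcal/mol apart; this step is one of the 56 steps counted.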